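A: In `C1CN(CCN1c1n[c:7](ncc1)[Cl:1])c1ccc(N2C(O[C@@H](CNC(=O)C)C2)=O)cc1F.c1c[c:6]([O-:8])ccc1>>c1cc(c(cc1N1C[C@@H](OC1=O)CNC(=O)C)F)N1CCN(c2n[c:7](ncc2)[O:8][c:6]2ccccc2)CC1.[Cl-:1]`, C7-O8 forms and C7-Cl1 breaks.

B: What sits on C7 in the substrate?

A: Cl1 and two ring nitrogens, one on either side. That ring has six atoms, two of them nitrogen. Its other substituent is a piperazine ring, joined through nitrogen, two ring bonds away from C7.

B: And beyond the piperazine?

A: A fluorinated benzene ring, a cyclic carbamate and an acetamide side chain. None of these groups carries a bond that is drawn as changing.

B: What does the other partner bring?

A: The phenoxide carries the formal negative charge on O8, and O8 is bonded to C6 of its benzene ring. In kind, the step is an attack by an anionic nucleophile at an aromatic carbon that bears a halogen.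

B: Then the open questions are about the saddle point. How close is O8 to C7 there, and how far has Cl1 moved?

A: The saddle point shows C7-O8 of length 1.77 Å and C7-Cl1 at 1.80 Å in the transition structure.

B: What are those two bonds in the pictures on either side?

A: The substrate side has C7-Cl1 of length 1.76 Å in the path's first minimum, and the product side has a C7-O8 distance of 1.35 Å at the product end.

B: How much bonding do the two bonds at C7 carry at the saddle point?

A: Here, Wiberg bond orders and charges were taken from GFN2-xTB. The optimised structure shows a bond order of 0.49 for C7-O8 in the transition state and a bond order of 0.88 for C7-Cl1.

B: And the bond between O8 and its own ring?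

A: That one comes out at a bond order of 1.19 for C6-O8.

B: Which partner gives electrons?

A: In the calculation, the phenoxide has given up charge at the transition state, and the substrate has taken up charge at the saddle point.

B: How high is the step?

A: The coordinates and energies were computed with a neural network potential, OrbMol v2. Throughout, barriers count from the complex of the two partners, as gas-phase electronic energy, except where stated. The climb comes out as a barrier of 20.7 kcal/mol. The barrier rests on one initial conformer.

B: And the energy of the whole step?

A: The computed step has a reaction energy of -46.3 kcal/mol between the path's two minima, with the products together as one complex. The potential mimics ωB97M-V with def2-TZVPD. The energy of the saddle point was lowered by three tenths of a kcal/mol, a shift fitted to DFT on related steps.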